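In `CC[C@H:7]([C:6](C)=[O:5])[Si:8](C)(C)C>>CC/[CH:7]=[C:6](\C)[O:5][Si:8](C)(C)C` one bond has to be made, Si8-O5, and one has to be broken, Si8-C7. As drawn, from left to right, this step is a 1,3-shift of a silyl group from carbon to oxygen. The reactant is a ketone on a chain of five carbons. C6 is the carbonyl carbon: it holds O5 by a double bond, and it also carries a methyl group and C7. C7 is the carbon next to the carbonyl, and four different things sit on it: C6, an ethyl group, a hydrogen and Si8, so C7 is a stereocentre as drawn. Si8 is the silicon of a trimethylsilyl group, and in the reactant its fourth bond goes to C7. O5 starts with C6 as its one neighbour. No other partner comes in: reactant and product are isomers, both neutral, with no formal charge on any atom. The hydrogen and the ethyl group stay on C7, the methyl group stays on C6, and the three methyl groups stay on Si8, which takes them across from carbon to oxygen. In the product, a silyl enol ether, Si8-O5 is the new bond, C7-C6 rises to a double bond and C6-O5 drops to a single bond. O5 now links C6 and Si8. The new double bond is drawn with a fixed geometry, with the ethyl group on C7 and the methyl group on C6 on the same side. Both barriers are electronic energies in the gas phase, counted from the reactant at its lowest located minimum, on geometries from B3LYP-D3(BJ)/def2-SVP. 31.4 kcal/mol at B3LYP/def2-SVP, 32.9 kcal/mol at B3LYP-D3(BJ)/def2-SVP: this step's barrier moves by +1.5 kcal/mol between the two. In its class, 83 steps computed alike, the same change comes to +1.0 kcal/mol in the median and to between +0.1 kcal/mol and +1.7 kcal/mol in eight of ten: this step lies inside that span. The barrier at B3LYP/def2-SVP with the class's median added came within 0.9 kcal/mol of the barrier at B3LYP-D3(BJ)/def2-SVP in eight of ten or more of these steps: allow for as much on a next step of the class. This step's own sum, 32.4 kcal/mol, misses its barrier at B3LYP-D3(BJ)/def2-SVP by 0.5 kcal/mol: within the allowance; taken as it is, the barrier at B3LYP/def2-SVP misses that at B3LYP-D3(BJ)/def2-SVP by 1.5 kcal/mol; this step is itself among the 83 steps counted.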